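Which bonds change in the step `COC(=O)[C:6]1=[CH:9][C@@H:1]2[C@@H](c3ccoc3)C[C@H:5]1[O:7][C:4]2=O>>COC(=O)[C:6]1=[CH:5]C[C@H](c2ccoc2)[CH:1]=[CH:9]1.O=[C:4]=[O:7]`, and how high is its barrier? In the reactant `COC(=O)[C:6]1=[CH:9][C@H:1]2[C:4](=O)[O:7][C@@H:5]1C[C@@H]2c1ccoc1`, a methyl ester group sits on the alkene carbon C6, whose neighbour C5 is a bridgehead carrying one hydrogen and the ring oxygen O7. The other alkene carbon, C9, bears one hydrogen and is bonded to the other bridgehead, C1, which carries one hydrogen and the lactone carbonyl carbon C4. Next to C1 stands a ring carbon bearing a furan ring, and next to C5 a methylene carbon; these two carbons are bonded to each other and form the saturated bridge. O7 and C4 form the lactone bridge, with C4 also holding its carbonyl oxygen. C9 and C6 make the third two-atom bridge between C1 and C5. The step drawn here, read from left to right, is a retro-Diels-Alder loss of carbon dioxide from the bicyclic adduct of a 2-pyrone and an alkene. Two bonds break, C1-C4 and C5-O7. The lactone bridge leaves as `O=[C:4]=[O:7]`, where O7-C4 rises to a double bond and C4 now bears two doubly bonded oxygens. In the carbon ring, C1-C9 and C6-C5 each rise to a double bond, and C9-C6 drops to a single bond. The product `COC(=O)[C:6]1=[CH:5]C[C@H](c2ccoc2)[CH:1]=[CH:9]1` is a six-membered carbocycle with a new diene running from C1 through C9 and C6 to C5; C1 and C5 are now alkene carbons with one hydrogen each. Counted from the reactant at its lowest located minimum: electronic energies, gas phase, geometries from B3LYP-D3(BJ)/def2-SVP throughout. From M06-2X/def2-TZVP to ωB97M-V/def2-TZVP this step's barrier goes from 39.0 kcal/mol to 38.5 kcal/mol: by -0.5 kcal/mol. In its class, 244 steps computed alike, the same change comes to -0.5 kcal/mol in the median and to between -0.7 kcal/mol and -0.2 kcal/mol in eight of ten: this step lies inside that span. For a next step computed alike expect the barrier at ωB97M-V/def2-TZVP within 0.3 kcal/mol of its barrier at M06-2X/def2-TZVP plus the class's median: eight of ten or more of the counted steps lay inside. On this step itself the barrier at M06-2X/def2-TZVP lies 0.5 kcal/mol from the one at ωB97M-V/def2-TZVP; the median added brings it to 38.5 kcal/mol, 0.0 kcal/mol away: within the allowance. This step is itself among the 244 steps counted.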